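Question: for the addition drawn as `CC(=O)[N-:4][N+:2](C)=[CH2:5].NC(=O)[CH:7]=[CH2:8]>>CC(=O)[N:4]1[N:2](C)[CH2:5][C@H:7](C(N)=O)[CH2:8]1`, how high is the barrier, how long are the two forming bonds at the saddle point, and where on the path does that saddle point lie?

The forecaster could see the drawn structures, the list of bonds that change, the exo, s-trans shape of the transition state and the method to be used; it could see no energy, no length and no bond order. As to names, partner A is `[CH2:5]=[N+:2](C)[N-:4]C(C)=O`, which bears N2, N4 and C5, and partner B is `[CH2:8]=[CH:7]C(N)=O`, which bears C7 and C8. Read off the drawing, N2 carries the formal positive charge, a methyl group and the methylene end C5. N4 carries the formal negative charge and an acetyl group. In the other molecule C7 bears the carboxamide group and C8 is the unsubstituted end of the double bond. C5-C7 forms and N4-C8 forms, so a five-membered ring with two neighbouring nitrogen atoms closes.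

On the barrier, the forecaster reasoned that the acetyl group spreads the negative charge of N4 and so weakens the donor side. It thought that the carboxamide group makes the alkene only a middling acceptor. Both molecules were thought to be small enough to meet without trouble. From these points it expected a barrier of middle height for an addition of this kind.

On the lengths, the forecaster argued that C8 is the electrophilic end of the alkene. The bond from N4 to C8 should therefore be the further advanced of the two, and the bond from C5 to C7 should trail it. It accordingly guessed the nitrogen-carbon distance to be the shorter one and the carbon-carbon distance the longer one.

On the position, the forecaster pictured both forming bonds as still long and both molecules as lightly distorted. It expected an energy-releasing ring closure, and it concluded that the saddle point would come early.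

Now the calculation, geometry to begin with. The optimised saddle point has a single imaginary frequency of 372i cm-1, and the path runs in one stage. The carbon-carbon contact comes out as C5-C7 at 2.08 Å at the transition state. On this distance, the forecast of 2.40 Å for C5-C7 is 0.32 Å longer than the calculated value. The other contact of the ring appears as N4-C8 at 2.32 Å. The forecast of 2.15 Å for N4-C8 is 0.17 Å shorter than the calculated value. For scale, the finished ring shows C5-C7 at 1.53 Å at the product end of the path and N4-C8 at 1.46 Å.

How far have the bonds come? A convention is needed here: bond orders are Wiberg bond orders in the IAO basis and charges are IAO charges, at B3LYP-D3(BJ)/def2-SVP. By that count, the bond order of N4-C8 at the transition state, 0.28, is smaller than that of C5-C7, 0.45. The two bonds drawn as double in the starting molecules are found as C5-N2 with a bond order of 1.32 at the transition state and C7-C8 with a bond order of 1.47. In the motion across the saddle point, C5-C7 makes up 68% of the stretching of the two forming bonds in the imaginary mode. Over both new bonds, on average the two forming bonds stand at 36% of their change in bond order at the transition state. Regarding the place of the saddle point on the path, the blind forecast that the transition state would be early holds: this is an early transition state.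

The energies remain, and their convention is this: what follows is electronic energy at ωB97M-V/def2-TZVP on geometries from B3LYP-D3(BJ)/def2-SVP in the gas phase wherever nothing else is named, with each barrier counted from the separated molecules. The ring closure comes with a reaction energy of -50.5 kcal/mol in electronic energy between the separate, relaxed molecules of the two sides at ωB97M-V/def2-TZVP//B3LYP-D3(BJ)/def2-SVP in the gas phase. At the level of the geometry, the split into parts says that the 16.8 kcal/mol of electronic energy to distort partner A, the 10.5 kcal/mol of electronic energy to distort partner B and the electronic interaction energy of -27.0 kcal/mol between them add up to the barrier of 0.3 kcal/mol in electronic energy above the separated molecules at B3LYP-D3(BJ)/def2-SVP in the gas phase. Of the two costs, the electronic distortion energy of partner A at B3LYP-D3(BJ)/def2-SVP in the gas phase, 16.8 kcal/mol, is larger than that of partner B, 10.5 kcal/mol. With the energy refined on the same geometry, the answer to the opening question is a 5.3 kcal/mol barrier in electronic energy above the separated molecules at ωB97M-V/def2-TZVP//B3LYP-D3(BJ)/def2-SVP in the gas phase. Set against that value, the blind forecast of 12.0 kcal/mol for the barrier in electronic energy above the separated molecules at ωB97M-V/def2-TZVP//B3LYP-D3(BJ)/def2-SVP in the gas phase lies 6.7 kcal/mol over the calculated value.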